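I start with the groups around the reacting atoms in `C1CN(CC1)C(=O)c1cc([c:8]([O-:9])c(C#N)c1)C(C)(C)C.[Br:6][CH2:2]C=C>>C(c1cc(C#N)[c:8]([O:9][CH2:2]C=C)c(c1)C(C)(C)C)(N1CCCC1)=O.[Br-:6]`. O9 carries the negative charge and is bonded to ring carbon C8. One ring neighbour of C8 bears a tert-butyl group. The other bears a cyano group. The ring carbon para to C8 bears an amide carbonyl. The amide nitrogen is part of a five-membered ring. C2 bears Br6 and a vinyl group. O9-C2 forms and C2-Br6 breaks. In kind, the step is a substitution of halide by an aryloxide.

What should that mean for the climb? The forecaster reasoned that the phenoxide would be a poor nucleophile. It thought the cyano group and the amide carbonyl would draw charge from O9 into the ring. That should raise the barrier. The forecaster argued that the vinyl group would overlap with the partly vacant orbital at C2 and stabilize the transition state. It thought bromide would be a good leaving group. The forecaster concluded that these factors would offset much of the poor nucleophilicity. The forecaster judged that a stabilized phenoxide should give a fairly central transition state. It expected both partial bonds to be long there.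

Now the geometry. I anchor the two bonds with a C2-Br6 separation of 1.98 Å in the path's first minimum and an O9-C2 distance of 1.45 Å at the product end of the path. For the key picture, the calculation finds lengths of 1.94 Å for O9-C2 and 2.65 Å for C2-Br6 at the saddle. The guess of 2.02 Å for O9-C2 came out 0.08 Å too long. For the breaking bond, the guess of 2.36 Å for C2-Br6 was 0.29 Å too short.

Now the bonding. GFN2-xTB gave both the charges and the Wiberg bond orders. I read O9-C2 with a bond order of 0.41 at the transition state beside C2-Br6 with a bond order of 0.33. I check the link to the ring too, and I find C8-O9 with a bond order of 1.29.

Which partner gives electrons? The substrate has given up charge at the transition state, and the allyl bromide has taken up charge at the saddle point.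

How high is the climb? Values are gas-phase electronic energy, counted from the complex of both partners, unless said otherwise. The neural network potential OrbMol v2 supplied both energies and geometries. I commit to the number: the step needs a barrier of 18.2 kcal/mol. The blind guess of 14.0 kcal/mol for the barrier turned out 4.2 kcal/mol too low. The path began from one initial conformer. The potential imitates ωB97M-V with def2-TZVPD.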